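`N#CC[N:8]=[N+:4]=[N-:1].CS[C:5]#[C:2]C`

Start with what you can read straight off the drawing. Two new bonds form, N8-C5 and N1-C2. N8 and N1 are the two ends of the azide `N#CC[N:8]=[N+:4]=[N-:1]`, and C5 and C2 are the two carbons of the triple bond. N8-N4, N4-N1 and C5-C2 stay in the molecule and change in bond order. The product holds a five-membered ring of C5, N8, N4, N1 and C2.

Now the one change. In the methylthio member the partner is `CS[C:5]#[C:2]C`: C5 carries the methylthio group and C2 a methyl group. In the ethyl member the partner is `CC[C:5]#[C:2]C`: C2 keeps its methyl group and C5 carries an ethyl group. The azide is the same in both. You see that the varied group stands directly on C5, an atom that gains a bond in this step.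

What does this swap do to the barrier? How do the two new bonds stand at the transition state? And what charge sits on C5?

Take the energy to begin with. Barriers are counted from the complex of the two partners; unless something else is named they are given in electronic energy, in the gas phase, at ωB97M-V/def2-TZVP//B3LYP-D3(BJ)/def2-SVP. In the calculation, from the ethyl member to the methylthio member the barrier in electronic energy above the complex of the two partners at ωB97M-V/def2-TZVP//B3LYP-D3(BJ)/def2-SVP in the gas phase goes up by 1.7 kcal/mol, from 23.2 kcal/mol to 24.9 kcal/mol.

Now look at the transition states. The charges are IAO charges and the bond orders are of Wiberg's kind, in the IAO basis, at B3LYP-D3(BJ)/def2-SVP. The group stands on C5. The bond to ask about next is N8-C5, with N1-C2 beside it. How long are they? In the optimised structures, N8-C5 at the transition state of the methylthio member, 2.23 Å, is longer than N1-C2, 2.15 Å. How do the two compare in progress? At the transition state of the methylthio member, N1-C2 and N8-C5 are about equally far along. Turn to the other member: N8-C5 at the transition state of the ethyl member, 2.26 Å, is longer than N1-C2, 2.16 Å. There, N1-C2 and N8-C5 are about equally far along at the transition state of the ethyl member. Set side by side, the two members are about the same in the N8-C5 distance, the N1-C2 distance, the charge on N1 and the charge on C2, all at the transition state.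

What about the atom that carries the group? The charge on C5 at the transition state of the ethyl member, -0.02 e, is more positive than that at the transition state of the methylthio member, -0.20 e.

And where on the path do these saddle points lie? The transition state is early in both members.

Where does the step end? Both members arrive at the five-membered ring, and the reaction energy in electronic energy between the minima at the two ends of the path at ωB97M-V/def2-TZVP//B3LYP-D3(BJ)/def2-SVP in the gas phase for the ethyl member, -68.6 kcal/mol, and that for the methylthio member, -68.7 kcal/mol, are about the same.

You can read one further pair of barriers. Take a 19.2 kcal/mol barrier in electronic energy above the complex of the two partners at B3LYP-D3(BJ)/def2-SVP in the gas phase for the ethyl member. Beside it stands a 21.6 kcal/mol barrier in electronic energy above the complex of the two partners at B3LYP-D3(BJ)/def2-SVP in the gas phase for the methylthio member.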